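Start with the bonds that have to be made in `O=C1CC[N+:4](=[CH2:3])[N-:2]1.CC(C)OC[C:9]#[CH:1]>>CC(C)OC[C:9]1=[CH:1][CH2:3][N:4]2CCC(=O)[N:2]21`: C3-C1 and N2-C9. Nothing has to be broken outright. C3-N4 drops to a single bond, and C1-C9 is drawn as a triple bond on the left and a double bond on the right.

Now read the two reactants atom by atom. The cyclic one, `[CH2:3]=[N+:4]1CCC(=O)[N-:2]1`, is a five-membered ring with a carbonyl group in it. Its methylene carbon outside the ring is C3, double-bonded to the ring nitrogen N4, which carries the positive charge. N2, bonded to N4 in the ring, carries the negative charge and is also bonded to the carbonyl carbon. The other reactant, `[CH:1]#[C:9]COC(C)C`, is a terminal alkyne: C1 bears the hydrogen, and C9 bears a methylene group linked through oxygen to an isopropyl group. Join C3 to C1 and N2 to C9, and a new ring closes through C3, C1, C9, N2 and N4. The product, `CC(C)OCC1=CCN2CCC(=O)N12`, holds two five-membered rings that share the nitrogen-nitrogen bond. The step drawn here, read from left to right, is a 1,3-dipolar cycloaddition of an azomethine imine to an alkyne.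

Two conventions for what comes next: unless something else is named, barriers are counted from the complex of the two partners and given in electronic energy, in the gas phase, at B3LYP-D3(BJ)/def2-SVP, and charges are IAO charges and bond orders are Wiberg bond orders in the IAO basis. Put your eye on the pairs C3 and C1, N2 and C9. 1% of the way along the stretch of the path in which the bonds change, the electronic energy at B3LYP-D3(BJ)/def2-SVP in the gas phase lies 5.4 kcal/mol above the complex of the two partners; C3-C1 measures 2.62 Å (bond order 0.07), N2-C9 measures 2.73 Å (0.04).

Where does the transition state lie? 30% of the stretch of the path in which the bonds change lies before the transition state. How far have the bond changes come there? Judged by how far the bond changes have come at the transition state, 27% on average (under 40% early, over 60% late), the transition state is early; the per cent of the stretch says where it lies on the way, which is another measure. Which of the two new bonds has come further at that saddle point? At the transition state, N2-C9 is less advanced than C3-C1.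

How high is the transition state? The calculation gives a barrier that comes to 11.9 kcal/mol above the complex of the two partners, in electronic energy at B3LYP-D3(BJ)/def2-SVP in the gas phase. Beside it stands a barrier that comes to 15.5 kcal/mol above the complex of the two partners, in electronic energy at ωB97M-V/def2-TZVP//B3LYP-D3(BJ)/def2-SVP in the gas phase.

Do C3-C1 and N2-C9 change together or one after the other? Along the path C3-C1 changes before N2-C9. And at what point has each of them reached the middle of its change? C3-C1 has made half of its change by 38% of the stretch of the path in which the bonds change, and N2-C9 has made half of its change by 64% of that stretch. The path runs in one stage.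

Now return to C3-C1 and N2-C9. 98% of the way along the stretch of the path in which the bonds change, the electronic energy at B3LYP-D3(BJ)/def2-SVP in the gas phase lies 40.3 kcal/mol below the complex of the two partners; C3-C1 measures 1.52 Å (bond order 1.01), N2-C9 measures 1.53 Å (0.96). At 98% of that stretch the path is not yet at its end: the energy there lies 12.2 kcal/mol above the minimum at the product end of the path. In the calculation the step has a -52.5 kcal/mol reaction energy between the minima at the two ends of the path, in electronic energy at B3LYP-D3(BJ)/def2-SVP in the gas phase.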